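`[Au+:3]<-1(<-[C:4]2N(CCN2c2c(cc(C)cc2C)C)c2c(C)cc(cc2C)C)<-[C:5](#[C:1]1C)c1c([NH2:2])cc(Cl)c(CNC(=O)c2ccc(C(C)(C)C)cc2)c1`

Two groups sit next to the gold atom Au3: the ring carbon C4 on one side and the alkyne carbons C5 and C1, held side-on, on the other. The step runs `[Au+:3]<-1(<-[C:4]2N(CCN2c2c(cc(C)cc2C)C)c2c(C)cc(cc2C)C)<-[C:5](#[C:1]1C)c1c([NH2:2])cc(Cl)c(CNC(=O)c2ccc(C(C)(C)C)cc2)c1>>[Au:3]([C:5]1=[C:1](C)[NH2+:2]c2cc(c(cc21)CNC(=O)c1ccc(C(C)(C)C)cc1)Cl)<-[C:4]1N(CCN1c1c(cc(cc1C)C)C)c1c(C)cc(C)cc1C`. In the starting complex Au3 carries a dimesityl imidazolidinylidene carbene. The alkyne carries a methyl group on C1 and an aryl ring on C5, and that ring bears the amino nitrogen N2 ortho to the alkyne, along with a chlorine and an amide side chain. The step is the attack of an ortho heteroatom on an aryl alkyne bound to gold. As the drawing has it, C1-N2 forms, and Au3-C1 breaks. At the finish C1, N2, C5 and two aryl carbons make a five-membered ring, with Au3 on C5. The origin of geometries and energies is OrbMol v2 (a neural network potential). The complex holds a single positive charge overall, and the counterion was left out.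

The forecaster was given the drawing, the kind of step, the method and a note on the starting form, and no number. It took the saturated carbene for a strong donor that left the gold only moderately electrophilic, and it judged the mesityl groups too far from the reacting edge to do much to the barrier. It then saw a mismatch in the alkyne: the amino aryl group donated into C5 and drew the gold toward C1, whereas ring closure needed the gold to slip onto C5 and leave C1 as the electrophile. That mismatch was taken to cost energy, and the stretching of Au3-C1 was read as the main motion along the path. The forecaster reasoned that the endo closure also forced N2 to approach C1 at a poor angle, with the alkyne bending within the ring plane, and it judged the nitrogen a moderate nucleophile, weakened a little by the aryl ring and the chlorine. With the system already a cation, it reasoned that charge merely had to migrate and that no separation arose. Judging the product ammonium not strongly favoured, the forecaster placed the saddle point fairly late and settled on a moderate barrier.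

Now for the result. OrbMol v2 was fitted to ωB97M-V/def2-TZVPD, and a small network taught at that level on similar steps corrected the electronic energies. The electronic energies hold no zero-point energy. Gas-phase electronic energy is meant, measured from the starting minimum. The step faces an 18.7 kcal/mol barrier. The barrier is that of a single initial conformer. For the barrier the forecast was 15.0 kcal/mol, 3.7 kcal/mol too low. The end minus the start comes to 0.4 kcal/mol, and the two count as level. The remaining steps of the cycle were not calculated. Au3-C5 runs from 2.29 Å through 2.08 Å at the top to 2.04 Å. C5-C1 moves from 1.23 Å at the outset to 1.26 Å at the top and to 1.33 Å at the finish. At the top the angle Au3-C5-C1 comes to 104°; it is 72° at the outset and 127° at the finish. The angle C4-Au3-C5 is 178° both at the top and at the finish. C1-N2 is 2.26 Å at the top and 1.52 Å at the finish. The guess for C1-N2 in the transition structure, 1.95 Å, ended up 0.31 Å too short. Au3-C1 stands at 2.68 Å at the top, against 2.23 Å at the outset and 3.04 Å at the finish. The guess for Au3-C1 in the transition state, 2.75 Å, proved 0.07 Å too long.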